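`CN(C)C(=O)[C:5]([C:1](C)=[CH2:3])=[N+:9]=[N-:4]`

A dimethylamide group sits on the diazo carbon C5 in `CN(C)C(=O)[C:5]([C:1](C)=[CH2:3])=[N+:9]=[N-:4]>>CN(C)C(=O)[C:5]1=[C:1](C)[CH2:3][N:4]=[N:9]1`, and C5 also bears the alkene carbon C1, which carries a methyl group and the terminal methylene C3. The step drawn here, read from left to right, is a 1,5-electrocyclisation of a vinyldiazo compound to a 3H-pyrazole. The diazo unit of the reactant runs from C5 through N9, which bears a formal positive charge, to the terminal N4, which bears a formal negative charge. C3 and N4 are the two ends of an open chain of five atoms: C3, C1, C5, N9, N4. C3 bears two hydrogens and N4 bears no substituent. C3-N4 forms as the new bond and closes the five-membered ring of the product. C1-C5 rises to a double bond, and C3-C1 drops to a single bond. The double bond from the diazo carbon to the inner nitrogen is drawn as a single bond in the product, which carries no formal charge. One level serves throughout, B3LYP-D3(BJ)/def2-SVP, and the energies are electronic; barriers are heights above the reactant at its lowest located minimum; no structure was relaxed in a solvent model: each such model acts on the gas-phase geometries as they are. For this step the calculation gives a barrier of 24.8 kcal/mol in a conductor-like polarizable continuum model of acetonitrile and of 24.4 kcal/mol in the SMD (solvation model based on density) continuum model of acetonitrile, a shift of -0.4 kcal/mol with the change of model. With 97 steps of this class counted, eight of ten shifts lie from -0.7 kcal/mol to -0.3 kcal/mol, around a median of -0.6 kcal/mol; this step belongs to those counted and lies within that span. When a further step of the class is taken up, the barrier in the SMD model of acetonitrile is estimated as the one in the conductor-like model of acetonitrile less 0.6 kcal/mol, the margin being 0.3 kcal/mol, the farthest that the span runs from its median; what the margin covers is the shift's spread among the counted steps, not a model's error. Taking this step as the case, 24.8 kcal/mol less 0.6 kcal/mol is 24.2 kcal/mol; the barrier computed in the SMD model of acetonitrile is 24.4 kcal/mol; the gap, 0.2 kcal/mol, lies inside the margin; with nothing taken off the gap would be 0.4 kcal/mol.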